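`COC(=O)C[C:7]#[N+:3][S-:1].COC(=O)O[CH:9]=[CH2:6]>>COC(=O)C[C:7]1=[N:3][S:1][CH2:6][C@H:9]1OC(=O)OC`

`CCC[C:7]#[N+:3][S-:1].COC(=O)O[CH:9]=[CH2:6]>>CCC[C:7]1=[N:3][S:1][CH2:6][C@H:9]1OC(=O)OC`

The two reactions drawn here belong to one class: read from left to right, each is a 1,3-dipolar cycloaddition of a nitrile sulfide to an alkene.

The (methoxycarbonyl)methyl member and the propyl member share one alkene, whose C9 carries the oxygen of a methyl carbonate group and whose other end, C6, is an unsubstituted methylene. They also share the reacting core of the nitrile sulfide: a chain of three atoms, C7, N3 and S1, drawn with a triple bond between C7 and N3, a formal positive charge on N3 and a formal negative charge on S1. In both members, C7-C9 forms and S1-C6 forms, closing the alkene's two carbons onto the two ends of that chain. C9-C6 drops to a single bond and C7-N3 drops to a double bond; as drawn, no bond breaks.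

The one group that differs stands directly on C7, an atom that receives a new bond. In the (methoxycarbonyl)methyl member it is a methylene carrying a methyl ester, whose carbonyl carbon lies two bonds from C7; in the propyl member it is an unbranched chain of three carbons.

Each product is an uncharged five-membered ring of S1, N3, C7, C9 and C6, with a double bond between N3 and C7. The varied group stays on C7 and the methyl carbonate group stays on C9, which is drawn as a stereocentre.

The geometries come from B3LYP-D3(BJ)/def2-SVP for both levels; two barriers that lie 1.0 kcal/mol or less apart count as too close to call; the barriers are given in electronic energy, in the gas phase; both members' barriers are counted from the separated molecules.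

At M06-2X/def2-TZVP, the (methoxycarbonyl)methyl member has a barrier of 9.2 kcal/mol and the propyl member one of 12.3 kcal/mol: the two lie 3.1 kcal/mol apart, and the (methoxycarbonyl)methyl member has the lower barrier.

At ωB97M-V/def2-TZVP one finds a barrier of 7.5 kcal/mol for the (methoxycarbonyl)methyl member and of 10.7 kcal/mol for the propyl member; between the two lies a gap of 3.2 kcal/mol, the (methoxycarbonyl)methyl member being the lower.

Set against M06-2X/def2-TZVP, ωB97M-V/def2-TZVP moves the (methoxycarbonyl)methyl member's barrier by -1.7 kcal/mol and the propyl member's by -1.6 kcal/mol; taken as the propyl member's barrier less the (methoxycarbonyl)methyl member's, the gap is +3.1 kcal/mol at M06-2X/def2-TZVP and +3.2 kcal/mol at ωB97M-V/def2-TZVP, a move of 0.1 kcal/mol.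

Across 1,039 counted pairs of 586 reactions in this class, barriers move by 1.3 kcal/mol in the median, gaps by 0.3 kcal/mol, each taken without its sign; in eight of ten pairs the gap moves by 0.5 kcal/mol at most; counted over the 696 pairs whose gap is called at M06-2X/def2-TZVP: the same order at ωB97M-V/def2-TZVP in 641, the other order in none, too close to call in 55; this pair is among those counted.

When a further pair of the class is taken up, the gap at M06-2X/def2-TZVP carries over to ωB97M-V/def2-TZVP as it is, within 0.5 kcal/mol in eight cases of ten; a single barrier is another matter: its median move, 1.3 kcal/mol, is at least twice the gap's, 0.3 kcal/mol; these numbers leave aside how near either level comes to the truth.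

Here the gap moves by 0.1 kcal/mol, which is within the allowance of 0.5 kcal/mol; and the order stands: the lower barrier is the (methoxycarbonyl)methyl member's at M06-2X/def2-TZVP and at ωB97M-V/def2-TZVP.

How often such an estimate holds was counted on some computed cases of the class; for further cases it may hold less often.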